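Student: What would somebody predict for the loss of methane from `[H]/N=C(\C#N)NCC` with only the structures in hand, and how far off would that prediction be?

Tutor: Let me take you through one such attempt. The forecaster pictured the step as an elimination at a single carbon. It reasoned that the carbon left behind would keep only two bonds and a lone pair. The forecaster thought that the neighbouring nitrogen should lend its lone pair to that carbon, and it thought that the cyano-bearing fragment on the other side of the nitrogen would compete for the same lone pair. The forecaster concluded that the divalent carbon would therefore get only partial support.

Before going on, let us read the drawing itself. The labelled reaction is `[H]/N=C(\C#N)[NH:8][CH2:1][CH3:3]>>[H]/N=C(\C#N)[NH+:8]=[CH-:1].[CH4:3]`. C1 carries H1, the methyl carbon C3 and the nitrogen N8. C1-H1 breaks, C3-C1 breaks, and C3-H1 forms, so that methane leaves as `[CH4:3]` and the fragment `[H]/N=C(\C#N)[NH+:8]=[CH-:1]` stays behind. The three reacting atoms C1, C3 and H1 make a ring of three atoms at the transition state.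

Now back to the forecast. The forecaster argued that two bonds would be given up against one gained, so the step should cost a great deal of energy. From that cost it inferred that the transition state should look like the products. The forecaster expected the bond between C1 and C3 to be stretched beyond an ordinary single bond there, and it expected the new bond from H1 to the methyl carbon to be clearly forming yet still longer than in methane. For the barrier, the forecaster reasoned that the hydrogen transfer would pay back part of the price of cleaving the carbon-carbon bond, so the barrier should stay below the cost of simple homolysis.

Student: And what does the calculation give for the geometry?

Tutor: Start at the minimum, where the calculation has C3-C1 at 1.53 Å at the reactant end of the path and C1-H1 at 1.10 Å. At the saddle point it finds lengths of 1.36 Å for C3-H1 and 1.24 Å for C1-H1 and 2.30 Å for C3-C1 at the transition state. In free methane the calculation ends with C3-H1 at 1.10 Å at the product end of the path. As to how the changes are spread over the path, along the path the bonds change in one stage.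

Student: How far have the bonds changed at that point?

Tutor: A word on definitions: by bond order is meant the Wiberg bond order in the IAO basis, by charge the IAO charge, at B3LYP-D3(BJ)/def2-SVP. The calculation gives a C3-C1 bond order of 0.50 at the transition state and a C3-H1 bond order of 0.38. For the bond to nitrogen it gives a C1-N8 bond order of 1.27. Over the whole set, on average the three forming and breaking bonds stand at 44% of their change in bond order.

Student: And the energies?

Tutor: The convention comes ahead of them: the level is M06-2X/def2-TZVP//B3LYP-D3(BJ)/def2-SVP in the gas phase and the energies are given in electronic energy, unless something else is named; a barrier is counted from the minimum at the reactant end of the path. The calculation gives a reaction energy of 71.4 kcal/mol in electronic energy between the minima at the two ends of the path at M06-2X/def2-TZVP//B3LYP-D3(BJ)/def2-SVP in the gas phase. For the climb to the saddle point it gives a 90.4 kcal/mol barrier in electronic energy above the minimum at the reactant end of the path at M06-2X/def2-TZVP//B3LYP-D3(BJ)/def2-SVP in the gas phase.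

Student: Then how do the guesses stand, one by one?

Tutor: On the forming bond, the blind forecast of 1.40 Å for C3-H1 at the transition state came out 0.04 Å too long, which counts as a hit. On the carbon-carbon distance, the forecast of 2.10 Å for C3-C1 came out 0.20 Å too short. On the place of the saddle point along the path, the blind forecast that the transition state would be late does not hold: the transition state is central. On the energy, the blind forecast of 78.0 kcal/mol for the barrier in electronic energy above the minimum at the reactant end of the path at M06-2X/def2-TZVP//B3LYP-D3(BJ)/def2-SVP in the gas phase came out 12.4 kcal/mol too low.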